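The question is which bonds this step makes and breaks, between which labelled atoms, and what stands at each reacting atom. In the drawn reaction, `C[SiH:3](C)[CH2:2][C:8](c1ccncc1)=[O:7]>>C[SiH:3](C)[O:7][C:8](c1ccncc1)=[CH2:2]`, a dimethylsilyl group sits on a methylene carbon, and that carbon is next to a carbonyl group bearing a pyridine ring. The step drawn here, read from left to right, is a 1,3-shift of a silyl group from carbon to oxygen. The reactant `C[SiH:3](C)[CH2:2][C:8](=[O:7])c1ccncc1` is a ketone. Its carbonyl carbon C8 holds O7, the methylene carbon C2 and the ring carbon opposite the ring nitrogen. Si3 holds two methyl groups, one hydrogen and C2. The product `[CH2:2]=[C:8]([O:7][SiH:3](C)C)c1ccncc1` is a silyl enol ether, with O7 between silicon and the alkene carbon C8 and a terminal methylene end at C2. Si3-O7 forms, and Si3-C2 breaks: Si3 passes from C2 to O7. C2-C8 rises to a double bond, and C8-O7 drops to a single bond. Si3 has three carbon neighbours in the reactant and two in the product, where O7 takes the third place. O7 has one bonded partner in the reactant and two in the product. No atom on either side bears a formal charge. Only the level of the energy changes: the geometries are those of B3LYP-D3(BJ)/def2-SVP; by reaction energy is meant the difference between the reactant and the product, each at its lowest located minimum; the energies are electronic, in the gas phase. This step's reaction energy is -9.1 kcal/mol at B3LYP/def2-SVP and -8.0 kcal/mol at B3LYP-D3(BJ)/def2-SVP; that is a shift of +1.1 kcal/mol. Over 203 counted steps of this class, the same change of level shifts the reaction energy by +1.4 kcal/mol in the median, by +0.2 kcal/mol to +2.8 kcal/mol in eight of ten; this step is among those counted and lies inside that span. On a further step of the class, the reaction energy at B3LYP-D3(BJ)/def2-SVP is estimated as the one at B3LYP/def2-SVP plus 1.4 kcal/mol, give or take 1.4 kcal/mol (how far the span above reaches from its median); what the margin covers is the shift's spread among the counted steps, not the error of either level. On this step: -9.1 kcal/mol plus 1.4 kcal/mol gives -7.7 kcal/mol, where B3LYP-D3(BJ)/def2-SVP gives -8.0 kcal/mol; the difference, 0.3 kcal/mol, is inside the margin.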